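Which groups sit on the reacting atoms of `CC(=O)c1ccc([C:5]([C:3](C)=[CH2:8])=[N+:1]=[N-:4])cc1>>CC(=O)c1ccc([C:5]2=[C:3](C)[CH2:8][N:4]=[N:1]2)cc1`? C5 carries the diazo group, with N1 bonded to it and N4 at the far end, and it also carries a benzene ring with an acetyl group in the para position. Next to C5 stands C3, which bears a methyl group and is joined by a double bond to the methylene end, C8.

The step drawn here, read from left to right, is a 1,5-electrocyclisation of a vinyldiazo compound to a 3H-pyrazole.

Which atoms meet? The five atoms C8, C3, C5, N1 and N4 form an open chain, with the methylene carbon C8 at one end and the terminal nitrogen N4 at the other. C8-N4 forms between these two ends and closes the chain into a ring.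

What becomes of the bonds along the chain? C8-C3 drops to a single bond. C3-C5 rises to a double bond. The carbon-nitrogen bond at C5, drawn double in the reactant, is drawn single in the product.

What is new in the product, `CC(=O)c1ccc([C:5]2=[C:3](C)[CH2:8][N:4]=[N:1]2)cc1`? It holds a five-membered ring of three carbons and two nitrogens. C8 is now a saturated ring carbon with two hydrogens, bonded to C3 and N4. The formal charges of the reactant, positive on N1 and negative on N4, are gone.

The geometries come from B3LYP-D3(BJ)/def2-SVP; the barriers, electronic energies in the gas phase, count from the reactant at its lowest located minimum.

This step's barrier reads 28.2 kcal/mol at M06-2X/def2-TZVP and 25.0 kcal/mol at ωB97M-V/def2-TZVP, a move by -3.2 kcal/mol.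

The 65 steps of its class computed alike show -3.4 kcal/mol in the median for that change, eight of ten between -3.8 kcal/mol and -3.0 kcal/mol: this step lies inside that span.

The barrier at ωB97M-V/def2-TZVP of a next step computed alike is estimated by its barrier at M06-2X/def2-TZVP with the class's median added, give or take 0.4 kcal/mol: the sum lay that near in eight of ten or more of the steps counted.

If nothing is added, this step's barrier at M06-2X/def2-TZVP is 3.2 kcal/mol off the one at ωB97M-V/def2-TZVP; once the median is added the distance is 0.2 kcal/mol (the sum: 24.8 kcal/mol): within the allowance.

This step does not belong to the 65 steps counted.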